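Let us begin with the ring in which the bonds change, and with the step as drawn: `O=C(C(F)(F)F)[C@H:7]([CH3:4])[O:2][CH:3]=[O:6]>>O=C(C(F)(F)F)[CH:7]=[CH2:4].[O:2]=[CH:3][OH:6]`. Going round that ring of six atoms, we pass C7, O2, C3, O6, H4 and C4, and then return to C7. On the left, C7 carries C4 as a methyl group, O2 with its formyl group, and a carbonyl group bearing a trifluoromethyl group. H4 is one of the three hydrogens on C4, and O6 is the carbonyl oxygen of the formyl group. The step drawn here, read from left to right, is an ester pyrolysis (syn elimination of an acid from a carboxylic or carbonic ester).

Reading across the arrow, we see that H4-O6 forms, H4-C4 breaks and C7-O2 breaks. C4-C7 gains double-bond character, O2-C3 rises to a double bond and C3-O6 drops to a single bond. The stereocentre at C7 is gone on the right-hand side. In the calculation the transition state is s-cis: the non-reacting carbonyl group on C7 has its oxygen on the same side of its bond to C7 as the forming double bond C4-C7.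

Now we put our questions on the board. How high is this saddle point? From which zero do we count it? How far does the number move when we change the level, or the surrounding medium? And where does the step end?

We begin by fixing our terms: unless something else is named, an energy here is an electronic energy at ωB97M-V/def2-TZVP on geometries from B3LYP-D3(BJ)/def2-SVP in the gas phase, and a barrier is counted from the reactant at its lowest located minimum. The calculation gives this saddle point a barrier of 53.6 kcal/mol in electronic energy above the reactant at its lowest located minimum at ωB97M-V/def2-TZVP//B3LYP-D3(BJ)/def2-SVP in the gas phase.

Let us look at the zero next. The minimum at the reactant end of the path is a starting point of its own. That zero gives the same saddle point a barrier of 52.5 kcal/mol in electronic energy above the minimum at the reactant end of the path at ωB97M-V/def2-TZVP//B3LYP-D3(BJ)/def2-SVP in the gas phase.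

Now we hold the geometries and change the level. In the calculation, keeping the structures of the saddle point and of the minima on both sides as B3LYP-D3(BJ)/def2-SVP gave them, the barrier in electronic energy above the reactant at its lowest located minimum in the gas phase is 48.2 kcal/mol at B3LYP-D3(BJ)/def2-SVP, 47.8 kcal/mol at B3LYP-D3(BJ)/def2-TZVP, 58.8 kcal/mol at M06-2X/6-31G(d), 53.6 kcal/mol at ωB97X-D/def2-TZVP and 53.6 kcal/mol at ωB97M-V/def2-TZVP. Taking these one at a time, going from B3LYP-D3(BJ)/def2-SVP to B3LYP-D3(BJ)/def2-TZVP//B3LYP-D3(BJ)/def2-SVP, in electronic energy in the gas phase, moves the barrier, counted from the reactant at its lowest located minimum, by 0.4 kcal/mol, which counts as about the same. Next, going from B3LYP-D3(BJ)/def2-SVP to M06-2X/6-31G(d)//B3LYP-D3(BJ)/def2-SVP, in electronic energy in the gas phase, raises the barrier, counted from the reactant at its lowest located minimum, by 10.6 kcal/mol. In the same way, going from B3LYP-D3(BJ)/def2-SVP to ωB97X-D/def2-TZVP//B3LYP-D3(BJ)/def2-SVP, in electronic energy in the gas phase, raises the barrier, counted from the reactant at its lowest located minimum, by 5.4 kcal/mol.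

The surrounding medium is the last thing we vary. Here, going from the gas phase to a conductor-like polarizable continuum model of acetonitrile at B3LYP-D3(BJ)/def2-SVP, in electronic energy, moves the barrier, counted from the reactant at its lowest located minimum, by 0.1 kcal/mol, which counts as about the same, and going from the gas phase to the SMD (solvation model based on density) continuum model of acetonitrile at B3LYP-D3(BJ)/def2-SVP, in electronic energy, moves the barrier, counted from the reactant at its lowest located minimum, by 0.3 kcal/mol, which counts as about the same. Likewise, going from the gas phase to a conductor-like polarizable continuum model of toluene at B3LYP-D3(BJ)/def2-SVP, in electronic energy, moves the barrier, counted from the reactant at its lowest located minimum, by 0.1 kcal/mol, which counts as about the same, and going from the gas phase to the SMD (solvation model based on density) continuum model of toluene at B3LYP-D3(BJ)/def2-SVP, in electronic energy, moves the barrier, counted from the reactant at its lowest located minimum, by 0.3 kcal/mol, which counts as about the same.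

That leaves the far end of the path, with the two products on the board. The step has a 6.2 kcal/mol reaction energy in electronic energy between the minima at the two ends of the path at ωB97M-V/def2-TZVP//B3LYP-D3(BJ)/def2-SVP in the gas phase. It also has a 5.3 kcal/mol reaction energy in electronic energy between the minima at the two ends of the path at B3LYP-D3(BJ)/def2-SVP in the gas phase.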